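`COc1ccc([CH:9]=[N+:3]=[N-:4])cc1.c1coc([C:8]#[CH:7])n1`

In the diazo compound `COc1ccc([CH:9]=[N+:3]=[N-:4])cc1`, carbon C9 carries one hydrogen and a phenyl ring with a para methoxy group, and it is bonded to N3, with N4 at the terminal position. Every alkyne partner has a terminal carbon C7 that bears hydrogen, and its inner carbon C8 bears the group that varies. The oxazol-2-yl case is drawn in full as `COc1ccc([CH:9]=[N+:3]=[N-:4])cc1.c1coc([C:8]#[CH:7])n1>>COc1ccc([C@@H:9]2[N:3]=[N:4][CH:7]=[C:8]2c2ncco2)cc1`. Two bonds form in the same step, C9-C8 and N4-C7, and the atoms C9, N3, N4, C7 and C8 make a ring of five atoms at the transition state. C9-N3 drops to a single bond, and C7-C8 drops from a triple to a double bond.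

The diazo partner stays the same across the series, and only the group on C8 differs. In `[CH:7]#[C:8]c1ncco1` the oxazol-2-yl group is attached to C8 through the ring carbon between the ring nitrogen and the ring oxygen. In `[CH:7]#[C:8]c1ccco1` the 2-furyl group is attached through a ring carbon next to the oxygen, and in `[CH:7]#[C:8]c1ccoc1` the 3-furyl group is attached through a ring carbon separated from the oxygen by one carbon. These three members place a ring carbon directly on C8. In `[CH:7]#[C:8]CC#N` the cyanomethyl group places a methylene carbon on C8, with the cyano group attached to that methylene.

The forecaster reasoned that the barrier would depend on how well the alkyne accepted electron density at C8. The forecaster expected that the imine-type nitrogen of the oxazol-2-yl group would pull density from the triple bond and that this member would have the lowest barrier. The forecaster thought that the 2-furyl group would donate rather than withdraw and that its barrier would stand next. The forecaster judged that the 3-furyl group would conjugate with the triple bond less well and that it would come third. The forecaster argued that the cyano group would act only inductively across the methylene and that the cyanomethyl member would have the highest barrier.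

Energies are given in electronic energy at ωB97M-V/def2-TZVP//B3LYP-D3(BJ)/def2-SVP in the gas phase and a barrier is counted from the separated molecules, unless something else is named. On the sequence of barriers, the blind forecast that the barriers would rise in the order the oxazol-2-yl member, the 2-furyl member, the 3-furyl member and the cyanomethyl member does not hold: in rising order of the barrier in electronic energy above the separated molecules at ωB97M-V/def2-TZVP//B3LYP-D3(BJ)/def2-SVP in the gas phase: the oxazol-2-yl member, 10.0 kcal/mol; the cyanomethyl member, 11.6 kcal/mol; the 2-furyl member, 13.0 kcal/mol; the 3-furyl member, 15.2 kcal/mol. Across the members the calculation spans a range of 5.2 kcal/mol between the lowest and the highest value of the barrier in electronic energy above the separated molecules at ωB97M-V/def2-TZVP//B3LYP-D3(BJ)/def2-SVP in the gas phase in the series.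

Now the reaction energies. The product `COc1ccc([C@@H]2N=NC=C2c2ncco2)cc1` comes with a reaction energy for the oxazol-2-yl member of -58.6 kcal/mol in electronic energy between the separate, relaxed molecules of the two sides at ωB97M-V/def2-TZVP//B3LYP-D3(BJ)/def2-SVP in the gas phase. For `COc1ccc([C@H]2N=NC=C2c2ccco2)cc1` the calculation arrives at a reaction energy for the 2-furyl member of -57.6 kcal/mol in electronic energy between the separate, relaxed molecules of the two sides at ωB97M-V/def2-TZVP//B3LYP-D3(BJ)/def2-SVP in the gas phase. The ring `COc1ccc([C@@H]2N=NC=C2CC#N)cc1` carries a reaction energy for the cyanomethyl member of -56.7 kcal/mol in electronic energy between the separate, relaxed molecules of the two sides at ωB97M-V/def2-TZVP//B3LYP-D3(BJ)/def2-SVP in the gas phase. Formation of `COc1ccc([C@H]2N=NC=C2c2ccoc2)cc1` comes with a reaction energy for the 3-furyl member of -55.6 kcal/mol in electronic energy between the separate, relaxed molecules of the two sides at ωB97M-V/def2-TZVP//B3LYP-D3(BJ)/def2-SVP in the gas phase. Does the reaction energy go along with the barrier here?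

Among the four members, in every pair that differs in both, the lower barrier in electronic energy above the separated molecules at ωB97M-V/def2-TZVP//B3LYP-D3(BJ)/def2-SVP in the gas phase goes with the lower reaction energy between the separate, relaxed molecules of the two sides; in two further pairs the barrier differs though the reaction energy does not.

The bond lengths at the transition state come next. The optimised saddle points show lengths of 2.26 Å for C9-C8 and 2.26 Å for N4-C7 at the transition state of the cyanomethyl member and lengths of 2.27 Å for C9-C8 and 2.27 Å for N4-C7 at the transition state of the oxazol-2-yl member. The two furyl members have lengths of 2.30 Å for C9-C8 and 2.23 Å for N4-C7 at the transition state of the 2-furyl member and lengths of 2.31 Å for C9-C8 and 2.17 Å for N4-C7 at the transition state of the 3-furyl member. Does the C9-C8 distance at the transition state go along with the barrier here?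

Among the four members, in every pair that differs in both, the lower barrier in electronic energy above the separated molecules at ωB97M-V/def2-TZVP//B3LYP-D3(BJ)/def2-SVP in the gas phase goes with the shorter C9-C8 distance at the transition state; in three further pairs the barrier differs though that distance does not.

And the N4-C7 distance at the transition state?

Among the four members, in every pair that differs in both, the lower barrier in electronic energy above the separated molecules at ωB97M-V/def2-TZVP//B3LYP-D3(BJ)/def2-SVP in the gas phase goes with the longer N4-C7 distance at the transition state; in two further pairs the barrier differs though that distance does not.

How far have the bonds come at the transition state? For this question, by bond order is meant the Wiberg bond order in the IAO basis, at B3LYP-D3(BJ)/def2-SVP. The transition state is early in all four members. In the bond orders, the two forming bonds have made 25% of their change in bond order on average at the transition state of the oxazol-2-yl member, and the two forming bonds have made 26% of their change in bond order on average at the transition state of the 2-furyl member. Likewise, the two forming bonds have made 27% of their change in bond order on average at the transition state of the cyanomethyl member, and the two forming bonds have made 28% of their change in bond order on average at the transition state of the 3-furyl member. Synchronicity is a measure of how evenly the two bonds change. The calculation assigns a synchronicity of 0.93 at the transition state of the cyanomethyl member and a synchronicity of 0.97 at the transition state of the 2-furyl member. The other two members have a synchronicity of 0.95 at the transition state of the 3-furyl member and a synchronicity of 0.95 at the transition state of the oxazol-2-yl member. N4-C7 and C9-C8 are about equally far along at the transition state of the 3-furyl member.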